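Start with the groups on the reacting atoms, as the drawing has them: `C/[N:1]=[C:3](\c1cccnc1)[O:9][c:8]1ccccc1>>C[N:1]([C:3](c1cccnc1)=[O:9])[c:8]1ccccc1`. The step drawn here, read from left to right, is a Chapman rearrangement. The molecule on the left is a phenyl imidate. C3 carries three partners: O9 through a single bond, N1 through a double bond, and a pyridine ring, attached at the carbon with one ring carbon between it and the ring nitrogen. O9 links C3 to C8, a carbon of a phenyl ring with no other substituent. N1 bears a methyl group as its one substituent beyond C3. The three atoms O9, C3 and N1 form a chain, with the phenyl ring at the oxygen end and the methyl group at the nitrogen end. In the step, C8 passes from O9 to N1: the C8-O9 bond breaks and the C8-N1 bond forms. In the same step O9-C3 rises to a double bond and C3-N1 drops to a single bond. The molecule on the right is an amide, with C3 as its carbonyl carbon and O9 as its carbonyl oxygen. N1 is now the amide nitrogen and holds three carbon partners: C3, the methyl carbon and C8. Reactant and product are isomers, and neither carries a formal charge. Barriers are heights above the reactant at its lowest located minimum; the barriers told here are electronic energies, all at B3LYP-D3(BJ)/def2-SVP; the structures are the gas-phase ones throughout, and a solvent model is laid on them in single-point calculations. The barrier of this step is 40.0 kcal/mol in the gas phase, 39.3 kcal/mol in a conductor-like polarizable continuum model of toluene: a change of -0.7 kcal/mol. Among the steps counted for the class, 151 in all, eight of ten shifts lie from -1.9 kcal/mol to -0.6 kcal/mol, around a median of -1.1 kcal/mol; this step, itself counted, lies within that span. Turning to a further step of this class, the barrier in the conductor-like model of toluene is estimated as the one in the gas phase less 1.1 kcal/mol; the margin that goes with the estimate is 0.8 kcal/mol, the span's greatest distance from the median; the margin is on the shift alone, not on how true the continuum model is; more than half of the median shift is margin here (0.8 kcal/mol of 1.1 kcal/mol): the direction carries to a further step, the size much less so. For the step at hand, 40.0 kcal/mol less 1.1 kcal/mol gives 38.9 kcal/mol; the barrier computed in the conductor-like model of toluene is 39.3 kcal/mol, and that leaves 0.4 kcal/mol, inside the margin; had nothing been taken off, 0.7 kcal/mol would lie between the two.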